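In `CCC/C(C)=[C:9]1/[CH2:7][C:6](=O)[O:3]1`, a methyl and a propyl group sit on the carbon double-bonded to C9, a carbonyl oxygen sits on C6, and two hydrogens sit on C7. This molecule contains one four-membered ring, and its ring oxygen O3 links the carbonyl carbon C6 to the alkene carbon C9. The reaction as drawn is `CCC/C(C)=[C:9]1/[CH2:7][C:6](=O)[O:3]1>>CCCC(C)=[C:9]=[O:3].O=[C:6]=[CH2:7]`. The step drawn here, read from left to right, is a [2+2] cycloreversion of a 4-alkylidene beta-lactone to two ketenes. Two bonds of the ring break, C7-C9 and C6-O3, and these two share no atom. The other two ring bonds stay between the same atoms: C7-C6 rises to a double bond, and O3-C9 rises to a double bond. No bond on the product side joins two atoms that were unconnected in the reactant. The ring atoms divide into two pairs, with O3 and C9 in one product and C6 and C7 in the other. The first product, `CCCC(C)=[C:9]=[O:3]`, has C9 as its central carbon, doubly bonded to O3 and to the carbon bearing the methyl and propyl groups. The second product, `[CH2:7]=[C:6]=O`, has C6 as its central carbon, doubly bonded to the former carbonyl oxygen and to C7, now a terminal methylene carbon. Each side of the drawing is uncharged. In this class one molecule becomes two; everything here is at B3LYP-D3(BJ)/def2-SVP in the gas phase, the geometries and harmonic frequencies too; each reaction energy is the difference between the separate, relaxed molecules of the two sides: what the product side has, less what the reactant side has. This step's reaction energy: 31.1 kcal/mol in electronic energy, 26.2 kcal/mol with zero-point energy; the correction is -4.9 kcal/mol. Zero-point energy is what vibrations hold even at absolute zero; where one molecule splits, some of its vibrations turn into translation and rotation of the two parts, which takes from the product side's zero-point energy. Whatever the class, over 8,144 computed steps in which one molecule becomes two, the largest with 24 non-hydrogen atoms, the correction has a median of -3.8 kcal/mol, and four in five lie between -5.0 kcal/mol and -2.4 kcal/mol; where no class is known, take 3.8 kcal/mol off the electronic reaction energy and keep a margin of 1.4 kcal/mol. Among 54 counted steps of this class the median correction is -4.9 kcal/mol; -5.3 kcal/mol to -4.5 kcal/mol holds four in five; the step told here stands inside that range. To estimate the reaction energy with zero-point energy of a further step of this class, take 4.9 kcal/mol off its electronic reaction energy and allow 0.4 kcal/mol (how far that range reaches from its median); both margins are on the correction between the two kinds of energy, neither on the level's own error. Here the rule by the count of molecules yields 27.3 kcal/mol and the calculation 26.2 kcal/mol: a gap of 1.1 kcal/mol, inside that rule's margin of 1.4 kcal/mol. The class's rule on this step: 31.1 kcal/mol less 4.9 kcal/mol gives 26.2 kcal/mol, which is the computed value to the tenth; here the class's rule comes nearer.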